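What does the drawing settle before any calculation? The cyanomethyl member is drawn as `N#CC[N:7]=[N+:9]=[N-:3].FC(F)(F)OC[C:6]#[CH:5]>>N#CC[n:7]1[n:9][n:3][c:6](COC(F)(F)F)[cH:5]1`, and the trimethylsilyl member is the same reaction with `C[Si](C)(C)[N:7]=[N+:9]=[N-:3]` as its azide. The one change stands on N7, an atom that gains a bond, and the varied group therefore sits directly on a reacting atom. The trimethylsilyl group binds N7 through silicon, and the cyanomethyl group binds it through a methylene carbon that carries the cyano group. The alkyne `[CH:5]#[C:6]COC(F)(F)F` is common to both. Two bonds must form, N7-C5 and N3-C6, and they close a ring of five atoms.

What could one expect from this alone? The forecaster reasoned that the trifluoromethoxy group should leave the alkyne mildly electron-poor. It reasoned that the cyanomethyl group would lower the frontier orbitals of the azide and that this pairing would give no especially favourable orbital match. The forecaster pictured the trimethylsilyl group as a donor through silicon that would raise the occupied orbitals of the azide. That should make N3 more nucleophilic toward C6 and should suit the alkyne better. The forecaster concluded that the trimethylsilyl member would have the lower barrier and guessed a size for the gap.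

Here the level is ωB97M-V/def2-TZVP//B3LYP-D3(BJ)/def2-SVP in the gas phase, energies are told in electronic energy and a barrier is measured from the separated molecules, save where something else is named. On the order of the two members, the blind forecast that the trimethylsilyl member would have the lower barrier does not hold: the barrier in electronic energy above the separated molecules at ωB97M-V/def2-TZVP//B3LYP-D3(BJ)/def2-SVP in the gas phase for the cyanomethyl member, 17.2 kcal/mol, is lower than that for the trimethylsilyl member, 19.0 kcal/mol. How wide is the gap between them? The barrier in electronic energy above the separated molecules at ωB97M-V/def2-TZVP//B3LYP-D3(BJ)/def2-SVP in the gas phase of the trimethylsilyl member lies 1.8 kcal/mol above that of the cyanomethyl member. The blind forecast of 2.0 kcal/mol for the gap by which the trimethylsilyl member would lie below the other, both barriers taken in electronic energy above the separated molecules at ωB97M-V/def2-TZVP//B3LYP-D3(BJ)/def2-SVP in the gas phase, came out 3.8 kcal/mol too large. Is the order the same at the level of the geometries? The barrier in electronic energy above the separated molecules at B3LYP-D3(BJ)/def2-SVP in the gas phase for the cyanomethyl member, 11.5 kcal/mol, is lower than that for the trimethylsilyl member, 13.6 kcal/mol.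

Now the two saddle points, where bond orders and charges can be compared. By bond order is meant the Wiberg bond order in the IAO basis, by charge the IAO charge, at B3LYP-D3(BJ)/def2-SVP. The group stands on N7, and the bond to ask about is N7-C5, then N3-C6. Does either bond stand apart from its partner within a member? At the transition state of the cyanomethyl member, N7-C5 and N3-C6 are about equally far along, and at the transition state of the trimethylsilyl member, N7-C5 and N3-C6 are about equally far along. Do the members differ in how far those bonds have come? The two members are about the same in the share of its change in bond order that N7-C5 has made, the share of its change in bond order that N3-C6 has made, the charge on C5 and the charge on C6, all at the transition state. And where on the path does each saddle point stand? The transition state is early in both members. Where does each step end? The reaction energy in electronic energy between the separate, relaxed molecules of the two sides at ωB97M-V/def2-TZVP//B3LYP-D3(BJ)/def2-SVP in the gas phase for the cyanomethyl member, -76.1 kcal/mol, is lower than that for the trimethylsilyl member, -70.3 kcal/mol.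

That leaves the azide nitrogens. Start with the atom that carries the group: the charge on N7 at the transition state of the trimethylsilyl member, -0.42 e, is more negative than that at the transition state of the cyanomethyl member, -0.20 e. At the other end of the azide chain, the charge on N3 at the transition state of the trimethylsilyl member, -0.20 e, is more negative than that at the transition state of the cyanomethyl member, -0.14 e. And the charge on N3 at the transition state: does it go along with the barrier here?

In this pair the lower barrier in electronic energy above the separated molecules at ωB97M-V/def2-TZVP//B3LYP-D3(BJ)/def2-SVP in the gas phase goes with the less negative charge on N3 at the transition state.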